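What has to happen for the carboxamide group in `C[CH:3]([C:5](N)=O)[C:2](C)=[C:8]=N` to stand on a different carbon in `[H]/N=[C:8]([C:5](N)=O)/[C:2](C)=[CH:3]\C`?

Read the reactant as drawn. C5 is the carbonyl carbon of the amide group, and it is bonded to C3, a carbon that also carries a methyl group and a hydrogen. C3 is bonded to C2, which carries a methyl group and a double bond to C8. C8 in turn is doubly bonded to a nitrogen that bears one hydrogen.

Which bonds differ in the product? There C5 is bonded to C8. Between the two drawings, C5-C3 breaks and C5-C8 forms. In the same comparison C8-C2 drops to a single bond and C2-C3 rises to a double bond. The nitrogen keeps its double bond to C8 and its hydrogen.

What shape does that impose on the saddle point? C5 is held between C3 and C8, which are joined through C2, so the reacting atoms C5, C3, C2 and C8 form a ring of four atoms.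

How long are the two bonds to C5 in that ring? The calculation gives this: C5-C3 at the transition state, 2.18 Å, is longer than C5-C8, 2.02 Å.

How much bonding is there at these distances? One convention is needed here: bond orders are Wiberg bond orders in the IAO basis and charges are IAO charges, at B3LYP-D3(BJ)/def2-SVP on the data set's geometries. The calculation gives a bond order of 0.35 for C5-C3 at the transition state and a bond order of 0.42 for C5-C8. As shares of the change between reactant and product, C5-C3 has made 63% of its change in bond order, and C5-C8 has made 46% of its change in bond order.

What about the two bonds of the carbon chain underneath? The calculation finds a bond order of 1.46 for C8-C2 and a bond order of 1.28 for C2-C3.

Does the amide carbon carry charge while it is held between its two partners? The calculation assigns a charge of 0.33 e on C5, beside a charge of 0.12 e on C8 and a charge of -0.08 e on C3.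

Which side does the saddle point look like? On the average of the two bonds to C5, the two forming and breaking bonds have made 54% of their change in bond order on average, and by that measure this is a central transition state.

Now the energies, and a word on how they are counted: what follows is electronic energy at B3LYP-D3/TZVP in the gas phase wherever nothing else is named, with each barrier counted from the reactant as the data set optimised it on its own. The energies are the RGD1 data set's own, at B3LYP-D3/TZVP; the set assigned the saddle point to this reaction with a trained classifier and reports no path followed from it at a DFT level; bond orders and charges are ours, at B3LYP-D3(BJ)/def2-SVP on the data set's geometries. The data set lists this step in the opposite direction: the side told here as the reactant is the one that it lists as the product, and the barrier told here is counted from the data set's own energies of the saddle point and of that side.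

How high is the climb to the four-membered ring? The calculation gives a 72.7 kcal/mol barrier in electronic energy at B3LYP-D3/TZVP in the gas phase (above the reactant as the data set optimised it on its own).

How do the two sides compare? The calculation gives a reaction energy of -8.4 kcal/mol in electronic energy at B3LYP-D3/TZVP in the gas phase (between the molecules of the two sides, each as the data set optimised it on its own).

And the way back, with the amide group returned to C3? For that direction the calculation gives a reverse barrier in electronic energy at B3LYP-D3/TZVP in the gas phase (above the product as the data set optimised it on its own) that comes to 81.1 kcal/mol.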